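`C=[C:7]1[N:1]([C:6](=O)O)[CH:9]1C`

The reactant carries an exocyclic methylene on C7, a carboxylic acid group on N1 through its carbon C6, and a methyl group and a hydrogen on C9, as drawn in `C=[C:7]1[N:1]([C:6](=O)O)[CH:9]1C>>C=[C:7]=[N:1][CH:9](C)[C:6](=O)O`.

This step is classed by the bonds that change in it: a carbon-carbon bond forms, a carbon-carbon bond breaks, a carbon-nitrogen bond breaks and a carbon-nitrogen single bond becomes a double bond; the other members are steps that start from one molecule, taken from two public data sets and computed anew, that share this pattern. Membership goes by the changing bonds and by which of them share an atom, not by what else the molecule bears; the largest member has 10 non-hydrogen atoms.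

C7, N1 and C9 make up a three-membered ring. C7 holds one ring bond to N1, one ring bond to C9 and the double bond to the methylene carbon outside the ring. N1 is a ring nitrogen with three bonds to carbon, C6 being the third, and it has no hydrogen and no formal charge. C6 bears a carbonyl oxygen and a hydroxyl group, and N1 is its only other neighbour. C9 has no bond to C6 in the reactant. Two bonds break: C9-C7 breaks, so the ring opens, and N1-C6 breaks, so the carboxylic acid group comes off nitrogen. One bond forms, C9-C6, and N1-C7 rises to a double bond. In the product, an open chain, C7 bears two double bonds, one to N1 and one to the methylene carbon, N1 has C9 as its single-bonded neighbour, and C9 now bears the carboxylic acid group through C6.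

Both barriers are electronic energies in the gas phase, counted from the minimum at the reactant end of the path, on geometries from B3LYP-D3(BJ)/def2-SVP. This step's barrier reads 69.5 kcal/mol at M06-2X/def2-TZVP and 69.1 kcal/mol at ωB97M-V/def2-TZVP, a move by -0.4 kcal/mol. For that change the class's median is -0.3 kcal/mol over 162 steps computed alike; eight of ten lie between -1.4 kcal/mol and +1.0 kcal/mol; this step lies inside that span. The class's median move is small, -0.3 kcal/mol, so it is the allowance that counts; the barrier at ωB97M-V/def2-TZVP of a next step computed alike is estimated by its barrier at M06-2X/def2-TZVP with the class's median added, give or take 1.3 kcal/mol: the sum lay that near in eight of ten or more of the steps counted. If nothing is added, this step's barrier at M06-2X/def2-TZVP is 0.4 kcal/mol off the one at ωB97M-V/def2-TZVP; adding the median gives 69.2 kcal/mol and leaves 0.1 kcal/mol: within the allowance. The 162 steps counted include this step.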